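`O=C(C(F)(F)F)[CH2:2][c:1]1[n:9][o:6][c:5](=O)[o:7]1`

The bonds to settle in this reaction are C2-N9, C2-C1, N9-O6 and C5-O7: `O=C(C(F)(F)F)[CH2:2][c:1]1[n:9][o:6][c:5](=O)[o:7]1>>O=C(C(F)(F)F)[CH2:2][N:9]=[C:1]=[O:7].O=[C:5]=[O:6]`.

The step drawn here, read from left to right, is a loss of carbon dioxide from a dioxazolone to an isocyanate (the Lossen type).

On the left stands one molecule, `O=C([CH2:2][c:1]1[n:9][o:6][c:5](=O)[o:7]1)C(F)(F)F`. Its ring has five atoms, running C1, N9, O6, C5, O7 and back to C1. C5 carries a carbonyl oxygen outside the ring, and C1 carries the side chain through C2. C2 is a methylene carbon, and its other neighbour is a ketone carbon that bears a trifluoromethyl group. On the right stand two molecules. One is the isocyanate `[O:7]=[C:1]=[N:9][CH2:2]C(=O)C(F)(F)F`, where C2 is bonded to N9, N9 is doubly bonded to C1, and C1 is doubly bonded to O7. The other is carbon dioxide, `O=[C:5]=[O:6]`, made up of C5, O6 and the carbonyl oxygen that C5 carried in the ring. The one new bond is C2-N9. C2 passes from C1 to N9, and C2-C1 breaks. N9-O6 breaks as well, and so does C5-O7, which opens the ring at two places. C1-O7 rises to a double bond. O6-C5 rises to a double bond.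

The energies are electronic, in the gas phase; reaction energies are differences between the separate, relaxed molecules of the two sides; the geometries come from B3LYP-D3(BJ)/def2-SVP and stay the same at both levels. The reaction energy of this step is -45.1 kcal/mol at B3LYP/def2-SVP, -42.1 kcal/mol at B3LYP-D3(BJ)/def2-SVP: the reaction energy shifts by +3.0 kcal/mol. Within the class, over 256 counted steps, shifts run from +3.2 kcal/mol to +4.2 kcal/mol in eight cases of ten, with a median of +3.5 kcal/mol; this step, one of those counted, lies under that span. As to a further step of the class, the estimate of the reaction energy at B3LYP-D3(BJ)/def2-SVP is the value at B3LYP/def2-SVP plus 3.5 kcal/mol, with a margin of 0.7 kcal/mol (how far that span reaches from its median); that margin is on the change of level alone. Applied to this step, the rule turns -45.1 kcal/mol into -41.6 kcal/mol (plus 3.5 kcal/mol), where B3LYP-D3(BJ)/def2-SVP gives -42.1 kcal/mol; the difference, 0.5 kcal/mol, is inside the margin; since the margin is the span's longer side, a step beyond the end nearer the median can still lie inside it.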